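`CC(=O)[N-:5]/[N+:7](C)=[N:8]/C(F)F.CO[C:9]#[CH:2]`

Three nitrogen atoms in a chain make up `CC(=O)[N-:5]/[N+:7](C)=[N:8]/C(F)F`: N5 carries an acetyl group and the formal negative charge, the central N7 carries a methyl group and the formal positive charge, and N8, joined to N7 by a double bond, carries a difluoromethyl group. The partner is a terminal alkyne with hydrogen on C2 and the varied group on C9: a methoxy group in `CO[C:9]#[CH:2]`, a chlorine atom in `Cl[C:9]#[CH:2]`. The change stands directly on C9, an atom that gains a bond; the chain is the same in both members. The reaction as drawn for the methoxy member is `CC(=O)[N-:5]/[N+:7](C)=[N:8]/C(F)F.CO[C:9]#[CH:2]>>CO[C:9]1=[CH:2][N:5](C(C)=O)[N:7](C)[N:8]1C(F)F`. N8-C9 forms at the substituted carbon and N5-C2 forms at the terminal carbon, and the two new bonds close a five-membered ring of N5, N7, N8, C9 and C2. C9-C2 is drawn as a double bond in the product, and N8-N7 drops to a single bond.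

From these structures the forecaster judged the chain to be poor in electrons at both ends. It reasoned that an electron-rich alkyne would suit such a partner best. The forecaster reasoned that the oxygen of the methoxy group should donate strongly and concentrate density on C2, which would then bond to N5. Chlorine should donate weakly and withdraw by induction, and it should offer the chain a smaller stabilising interaction. The forecaster expected the methoxy member to have the lower barrier and guessed at the size of the gap.

For the energies, the level is ωB97M-V/def2-TZVP//B3LYP-D3(BJ)/def2-SVP in the gas phase and the energies are given in electronic energy, unless something else is named; a barrier is counted from the separated molecules. On the direction of the effect, the blind forecast that the methoxy member would have the lower barrier holds: the barrier in electronic energy above the separated molecules at ωB97M-V/def2-TZVP//B3LYP-D3(BJ)/def2-SVP in the gas phase for the methoxy member, 12.2 kcal/mol, is lower than that for the chloro member, 14.2 kcal/mol. The blind forecast of 3.0 kcal/mol for the gap by which the methoxy member would lie below the other, both barriers taken in electronic energy above the separated molecules at ωB97M-V/def2-TZVP//B3LYP-D3(BJ)/def2-SVP in the gas phase, came out 1.0 kcal/mol too large, which counts as a hit. The barrier in electronic energy above the separated molecules at ωB97M-V/def2-TZVP//B3LYP-D3(BJ)/def2-SVP in the gas phase of the methoxy member lies 2.0 kcal/mol below that of the chloro member.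

The varied group stands on C9. The next bond to ask about is N8-C9, the one that reaches the substituted carbon. N8-C9 at the transition state of the methoxy member, 2.12 Å, is shorter than that bond at the transition state of the chloro member, 2.22 Å. The other new bond reaches the terminal carbon C2, the neighbour of C9. At that end, N5-C2 at the transition state of the methoxy member, 2.28 Å, is longer than that bond at the transition state of the chloro member, 2.19 Å. Within the methoxy member, N5-C2 at the transition state of the methoxy member, 2.28 Å, is longer than N8-C9, 2.12 Å, and the chloro member has 2.22 Å for N8-C9 and 2.19 Å for N5-C2 at the transition state of the chloro member.

How far have the two bonds come? In the terms used here, by bond order is meant the Wiberg bond order in the IAO basis, at B3LYP-D3(BJ)/def2-SVP. The mean share of their change in bond order that the two forming bonds have made at the transition state of the chloro member, 28%, and that at the transition state of the methoxy member, 28%, are about the same. Bond by bond, N8-C9 and N5-C2 are about equally far along at the transition state of the methoxy member, and N5-C2 and N8-C9 are about equally far along at the transition state of the chloro member. On evenness, the synchronicity at the transition state of the methoxy member, 0.93, is smaller than that at the transition state of the chloro member, 1.00. Along the path, the transition state is early in both members.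

The ring closes to `COC1=CN(C(C)=O)N(C)N1C(F)F` in the methoxy member and to `CC(=O)N1C=C(Cl)N(C(F)F)N1C` in the chloro member. For these end points, the reaction energy in electronic energy between the separate, relaxed molecules of the two sides at ωB97M-V/def2-TZVP//B3LYP-D3(BJ)/def2-SVP in the gas phase for the chloro member, -70.1 kcal/mol, is higher than that for the methoxy member, -75.0 kcal/mol. One further pair of barriers remains: the barrier in electronic energy above the separated molecules at B3LYP-D3(BJ)/def2-SVP in the gas phase for the methoxy member, 6.4 kcal/mol, is lower than that for the chloro member, 8.2 kcal/mol.

Which distance at the transition state goes with the barrier in this pair?

In this pair the lower barrier in electronic energy above the separated molecules at ωB97M-V/def2-TZVP//B3LYP-D3(BJ)/def2-SVP in the gas phase goes with the longer N5-C2 distance at the transition state.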